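Question: for the addition of `C=CC[N+:7](=[CH2:9])[O-:2]` to `C/[CH:6]=[CH:3]/C=O` giving `C=CC[N:7]1[CH2:9][C@H:3](C=O)[C@@H:6](C)[O:2]1`, describe how the changing bonds and the energy develop along the computed path, and state where the transition state lies.

Answer. Start with what the drawn structures show. In one reactant, N7 carries a formal positive charge and three neighbours: the allyl group, the terminal methylene carbon C9 through a double bond, and O2, which carries the formal negative charge. In the other reactant, C6 and C3 are joined by a double bond; C6 bears the methyl group and C3 bears the aldehyde group. The allyl double bond and the aldehyde group appear unchanged in the product.

The product contains a ring made of N7, C9, C3, C6 and O2. Two bonds form: C9-C3 is a new bond, and O2-C6 is a new bond. C9-N7 drops to a single bond, and C3-C6 drops to a single bond. The formal charges on N7 and O2 are gone in the product. The reacting atoms form a ring of five atoms at the transition state, whose shape is endo, with the aldehyde partner s-cis.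

Three questions are open. How long are the two new bonds at successive points of the path, and what is the energy there? Where on the path does the transition state lie? Do the bonds change in a single sweep, or is there a pause between them?

Two conventions are needed at this point. As to energies, what follows is electronic energy at B3LYP-D3(BJ)/def2-SVP in the gas phase wherever nothing else is named, with each barrier counted from the complex of the two partners. As to bonding, by bond order is meant the Wiberg bond order in the IAO basis, by charge the IAO charge.

Now go along the path from the reactant end, watching the two contacts between the partners, C9 to C3 and O2 to C6. In the calculation, 27% into the stretch of the path in which the bonds change, the electronic energy at B3LYP-D3(BJ)/def2-SVP in the gas phase stands at 6.1 kcal/mol above the complex of the two partners; C9-C3 is 2.57 Å long (bond order 0.11), O2-C6 is 2.15 Å long (0.23).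

The next thing to locate is the top of the energy profile. According to the computed path, the transition state lies at 52% of the stretch of the path in which the bonds change. In terms of bonding, judged by how far the bond changes have come, the transition state is central. The climb to that point is a barrier in electronic energy above the complex of the two partners at B3LYP-D3(BJ)/def2-SVP in the gas phase that comes to 9.9 kcal/mol. A single-point energy on the same geometries yields a barrier in electronic energy above the complex of the two partners at ωB97M-V/def2-TZVP//B3LYP-D3(BJ)/def2-SVP in the gas phase that comes to 11.1 kcal/mol.

How does each new bond progress through the stretch? For the carbon-carbon contact, C9-C3 reaches half of its change at 65% of the stretch of the path in which the bonds change. For the oxygen-carbon contact, O2-C6 reaches half of its change at 52% of that stretch. On the question of a pause, along the path the bonds change in one stage.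

What remains is the product end, where the ring atoms are to be inspected once again, along with the energy relative to the starting complex. There, 98% into the stretch of the path in which the bonds change, the electronic energy at B3LYP-D3(BJ)/def2-SVP in the gas phase stands at 12.1 kcal/mol below the complex of the two partners; C9-C3 is 1.69 Å long (bond order 0.86), O2-C6 is 1.49 Å long (0.89).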